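In `C[C:6](C)=[S+:2][O-:4].O=[N+]([O-])c1cccc([C:9]#[CH:7])c1>>C[C:6]1(C)[S:2][O:4][CH:7]=[C:9]1c1cccc([N+](=O)[O-])c1`, you have to make two bonds, C6-C9 and O4-C7. As drawn, from left to right, this step is a 1,3-dipolar cycloaddition of a sulfine (a thiocarbonyl oxide) to an alkyne. What is each molecule? On the left stands the sulfine `C[C:6](C)=[S+:2][O-:4]`: C6 carries two methyl groups and a double bond to S2, S2 bears a formal positive charge, and O4, on a single bond to S2, bears a formal negative charge. Its partner is the alkyne `[CH:7]#[C:9]c1cccc([N+](=O)[O-])c1`, with a triple bond between C7 and C9. C7 is the terminal carbon and carries one hydrogen. C9 carries a benzene ring, and on that ring a nitro group stands meta to C9. And the right-hand side? It is one molecule, `C[C:6]1(C)[S:2][O:4][CH:7]=[C:9]1c1cccc([N+](=O)[O-])c1`, in which C6, S2, O4, C7 and C9 make a ring of five atoms. What is lost on the way across? C6-S2 drops to a single bond. C9-C7 gives up one of its three bonds and stands as a double bond in the ring. What of the formal charges on S2 and O4? Both are gone on the product side, where S2 has single bonds to its two ring neighbours. Now look at the new bonds from their ends. C6-C9 joins the carbon with the two methyl groups to the carbon with the benzene ring, and O4-C7 joins the oxygen on sulfur to the carbon with the hydrogen.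

Only the level of the energy changes: the geometries are those of B3LYP-D3(BJ)/def2-SVP; the energies are electronic, in the gas phase; each reaction energy is taken between the separate, relaxed molecules of the two sides. This step's reaction energy reads -57.9 kcal/mol at B3LYP-D3(BJ)/def2-SVP and -39.3 kcal/mol at B3LYP-D3(BJ)/def2-TZVP; the shift is +18.6 kcal/mol. For this class (679 counted steps), the shift has a median of +19.0 kcal/mol, eight of ten from +17.7 kcal/mol to +20.7 kcal/mol; this step, one of those counted, lies inside that span. For a further step of this class, the estimate of the reaction energy at B3LYP-D3(BJ)/def2-TZVP is the value at B3LYP-D3(BJ)/def2-SVP plus 19.0 kcal/mol, give or take 1.7 kcal/mol, that span's farthest reach from its median; what the margin covers is the shift's spread among the counted steps, not the error of either level. For this step the rule yields -57.9 kcal/mol plus 19.0 kcal/mol, that is -38.9 kcal/mol; the value computed at B3LYP-D3(BJ)/def2-TZVP is -39.3 kcal/mol; the difference, 0.4 kcal/mol, is inside the margin.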